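How do the four ways of joining this sulfur-bearing diene to fluoroacetaldehyde compare?

Begin with what the drawings give you. In `CCS/[CH:2]=[CH:5]/[CH:9]=[CH2:1]` the ethylthio group sits on C2, one terminus of the diene, and C1, the other terminus, is a bare methylene end. In `FC[CH:8]=[O:3]` the fluoromethyl group sits on C8, the carbon of the carbon-oxygen double bond, and O3 is bonded to C8 alone.

Two bonds form on every path, and the aldehyde can meet the diene in two ways. In `CCS/[CH:2]=[CH:5]/[CH:9]=[CH2:1].FC[CH:8]=[O:3]>>CCS[C@@H:2]1[CH:5]=[CH:9][CH2:1][C@@H:8](CF)[O:3]1`, the meta pairing, C1-C8 and C2-O3 form. In `CCS/[CH:2]=[CH:5]/[CH:9]=[CH2:1].FC[CH:8]=[O:3]>>CCS[C@@H:2]1[CH:5]=[CH:9][CH2:1][O:3][C@H:8]1CF`, the ortho pairing, C2-C8 and C1-O3 form. Either way C8-O3, C1-C9 and C2-C5 drop to single bonds and C5-C9 rises to a double bond, and the product holds a six-membered ring. Each pairing comes as an exo and an endo path: meta gives `CCS[C@@H]1C=CC[C@@H](CF)O1` by exo and `CCS[C@H]1C=CC[C@@H](CF)O1` by endo, and ortho gives `CCS[C@@H]1C=CCO[C@H]1CF` by exo and `CCS[C@@H]1C=CCO[C@@H]1CF` by endo.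

From these structures the forecaster reasoned that the ethylthio group would push electron density to C1. It reasoned that C1 should then bond to the electrophilic carbon C8 and that O3 should bond to C2. The forecaster expected that the ortho paths would lie well above the meta paths, since C2 with its sulfur group would have to bond to C8 with its fluoromethyl group. Within the meta pair the forecaster expected that endo would lie below exo, since that arrangement should give a compact transition state. Within the ortho pair the forecaster expected that exo would lie below endo, since endo should bring the fluoromethyl group close to the ethylthio group.

Unless something else is named, barriers are counted from the separated molecules and given in electronic energy, in the gas phase, at ωB97M-V/def2-TZVP//B3LYP-D3(BJ)/def2-SVP. As to the four barriers, the blind forecast that the barriers would rise in the order the endo meta path, the exo meta path, the exo ortho path and the endo ortho path holds as far as the calculation tells them apart: in rising order of the barrier in electronic energy above the separated molecules at ωB97M-V/def2-TZVP//B3LYP-D3(BJ)/def2-SVP in the gas phase: the endo meta path, 16.7 kcal/mol; the exo meta path, 18.2 kcal/mol; the endo ortho path, 25.3 kcal/mol, and the exo ortho path, 25.6 kcal/mol, about the same.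

Now follow the paths to their transition states, where the reacting atoms form a ring of six atoms. Bond orders are Wiberg bond orders in the IAO basis, at B3LYP-D3(BJ)/def2-SVP. Taking the meta pairing, the calculation has lengths of 1.89 Å for C1-C8 and 2.36 Å for C2-O3 at the transition state of the exo meta path. C1-C8 has made 55% of its change in bond order, and C2-O3 has made 20% of its change in bond order. Its endo partner comes to lengths of 1.89 Å for C1-C8 and 2.33 Å for C2-O3 at the transition state of the endo meta path. C1-C8 has made 55% of its change in bond order, and C2-O3 has made 21% of its change in bond order. Turning to the ortho pairing, the optimised structure has lengths of 2.14 Å for C2-C8 and 1.95 Å for C1-O3 at the transition state of the exo ortho path. C2-C8 has made 42% of its change in bond order, and C1-O3 has made 42% of its change in bond order. Its endo counterpart shows lengths of 2.07 Å for C2-C8 and 1.93 Å for C1-O3 at the transition state of the endo ortho path. C2-C8 has made 46% of its change in bond order, and C1-O3 has made 44% of its change in bond order.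

Now put the paths side by side. For the meta pair, the endo meta path is favoured over the exo meta path, of the paths computed. In the calculation, the barrier in electronic energy above the separated molecules at ωB97M-V/def2-TZVP//B3LYP-D3(BJ)/def2-SVP in the gas phase of the endo meta path lies 1.5 kcal/mol below that of the exo meta path. Between the two endo paths, the barrier in electronic energy above the separated molecules at ωB97M-V/def2-TZVP//B3LYP-D3(BJ)/def2-SVP in the gas phase of the endo meta path lies 8.6 kcal/mol below that of the endo ortho path.

Next, look at the balance between the two new bonds on each path. At the transition state of the exo meta path, C1-C8 is further along than C2-O3, and the transition state of the exo meta path is early. Likewise, C1-C8 is further along than C2-O3 at the transition state of the endo meta path, and the transition state of the endo meta path is early. On the ortho side, at the transition state of the exo ortho path, C2-C8 and C1-O3 are about equally far along, and the transition state of the exo ortho path is central. Its partner gives the same kind of answer: at the transition state of the endo ortho path, C2-C8 and C1-O3 are about equally far along, and the transition state of the endo ortho path is central.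

Now the reaction energies. The four come out, in rising order of the reaction energy in electronic energy between the separate, relaxed molecules of the two sides at ωB97M-V/def2-TZVP//B3LYP-D3(BJ)/def2-SVP in the gas phase: the exo meta path, -32.0 kcal/mol; the endo meta path, -29.5 kcal/mol; the endo ortho path, -27.9 kcal/mol, and the exo ortho path, -27.7 kcal/mol, about the same. Does the reaction energy go along with the barrier here? Among the four paths, in four of the five pairs that differ in both, the lower barrier in electronic energy above the separated molecules at ωB97M-V/def2-TZVP//B3LYP-D3(BJ)/def2-SVP in the gas phase goes with the lower reaction energy between the separate, relaxed molecules of the two sides, in the other one with the higher.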